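`N#Cc1cccc([C:7]2=[C:5](C(F)(F)F)[CH2:4][C:9](=[O:3])[CH2:8]2)c1>>N#Cc1cccc([C:7]([C:5](C(F)(F)F)=[CH2:4])=[CH2:8])c1.[C-:9]#[O+:3]`

`COc1cccc([C:7]2=[C:5](C(F)(F)F)[CH2:4][C:9](=[O:3])[CH2:8]2)c1>>COc1cccc([C:7]([C:5](C(F)(F)F)=[CH2:4])=[CH2:8])c1.[C-:9]#[O+:3]`

One class holds both reactions shown: taken from left to right as drawn, either one is a cheletropic loss of carbon monoxide from a cyclic ketone to a diene.

One swap separates the two drawings: the 3-cyanophenyl member has a cyano group on the phenyl ring attached to C7, and the 3-methoxyphenyl member has a methoxy group at that same ring position. The rest I note once, for both members. Left-hand side: a single molecule, a five-membered ring ketone with ring atoms C4, C5, C7, C8 and C9. O3 is the carbonyl oxygen on C9, and a trifluoromethyl group sits on C5. Right-hand side: two separate molecules, carbon monoxide, made of C9 and O3, and an open-chain diene running C4, C5, C7, C8, with methylene ends at C4 and C8. Two bonds break: C4-C9 and C8-C9. C4-C5 rises to a double bond, and so does C7-C8. C5-C7 drops to a single bond. C9-O3 is drawn double on the left-hand side and triple on the right-hand side. Now for the changed group. The phenyl ring hangs on C7 on both sides, and C7 is an atom whose bonds change: a ring atom on the left-hand side, an inner diene carbon on the right-hand side. The cyano or methoxy group stands on that phenyl ring, two ring bonds from the carbon joined to C7. It sits on no atom whose bonds change, and next to none.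

For both members the reaction energy is taken between the separate, relaxed molecules of the two sides, right-hand side less left-hand side; the four numbers rest on the structures optimised at B3LYP-D3(BJ)/def2-SVP; lower means further towards the negative; at 1.0 kcal/mol or less apart, two reaction energies are too close to call; what is compared throughout is the electronic reaction energy in the gas phase. At B3LYP-D3(BJ)/def2-SVP the 3-cyanophenyl member shows a reaction energy of 31.9 kcal/mol, the 3-methoxyphenyl member one of 33.1 kcal/mol; the 3-cyanophenyl member's reaction energy is the lower of the two, by 1.2 kcal/mol. At B3LYP-D3(BJ)/def2-TZVP, 24.8 kcal/mol is computed as the reaction energy of the 3-cyanophenyl member, 25.8 kcal/mol as that of the 3-methoxyphenyl member; with a difference of 1.0 kcal/mol no lower member is named. The difference, the 3-methoxyphenyl member's reaction energy less the 3-cyanophenyl member's, is what a formal exchange would cost or give: the 3-methoxyphenyl member's reaction forwards together with the 3-cyanophenyl member's backwards. As the level changes, the 3-cyanophenyl member's reaction energy shifts by -7.1 kcal/mol, the 3-methoxyphenyl member's by -7.3 kcal/mol; with its sign, the difference is +1.2 kcal/mol before and +1.0 kcal/mol after the change, 0.2 kcal/mol apart. From 264 reactions of this class 320 pairs were formed and counted: a pair's difference changes by a median of 0.3 kcal/mol, against 6.2 kcal/mol for a reaction energy alone, both as sizes; in eight pairs out of ten the change is 0.7 kcal/mol or less; a lower member is named at B3LYP-D3(BJ)/def2-SVP in 192 pairs; at B3LYP-D3(BJ)/def2-TZVP that member stays lower in 162, gives way in 1, and the call is too close in 29; this pair was itself counted. Looking ahead to the next pair of this class, estimate the difference at B3LYP-D3(BJ)/def2-TZVP by the one at B3LYP-D3(BJ)/def2-SVP; eight times out of ten the two lie within 0.7 kcal/mol; the lower member stays the lower in 162 of 192 pairs that can be ranked; for a single reaction energy the median shift is 6.2 kcal/mol, two times the difference's 0.3 kcal/mol or more; the accuracy of either level is not what these counts test. This pair's own difference changes by 0.2 kcal/mol between the two settings, within the rule's 0.7 kcal/mol; and a ranking is possible at B3LYP-D3(BJ)/def2-SVP (the 3-cyanophenyl member lower) but not at B3LYP-D3(BJ)/def2-TZVP.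

How often such an estimate holds was counted on some computed cases of the class; for further cases it may hold less often.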